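The structure is `OC[C@H](N[C:7]([C@H:1]1[CH2:9][C:8]([F:6])([F:10])[CH2:4][CH2:3][C@@H:5]1[c:2]1ccccc1)=O)c1ccccc1`. The walk begins at the free hydroxyl group of the side chain. Its hydroxymethyl carbon joins a stereogenic carbon that also carries a phenyl ring and the amide nitrogen. That nitrogen bonds to the carbonyl carbon C7, and C7 bonds to C1 of a saturated carbocycle. From C1 the ring runs C1-C9-C8-C4-C3-C5, and C5 bonds back to C1. C8 carries the fluorines F6 and F10, C5 carries a second phenyl ring through C2, and C9, C4 and C3 are methylene groups. C1 and C5 are neighbours, each with a carbon substituent, while C9 stands between C1 and the fluorinated carbon. The step is a cyclohexane ring passing out of its chair. The fold passes through every ring atom, and the amide arm, the phenyl ring and the fluorines ride on it. Both geometries and energies come from OrbMol v2 (a neural network potential). The drawing fixes the connections and the stereocentres, yet it leaves the motion open. In the starting chair, is the amide arm on C1 axial or equatorial, which fluorine on C8 takes which position, and where does the phenyl ring on C5 point? Into which shape does the ring go, how deep does its puckering become, and what does the step cost in energy? The chair is the one in which C7 on C1 is equatorial, F6 on C8 is equatorial, F10 on C8 is axial and C2 on C5 is equatorial. The path starts from this chair, which need not be the lower one. A chair stands at the start and a twist-boat at the end. The potential imitates ωB97M-V/def2-TZVPD. In the chair the ring's puckering amplitude is 0.56 Å, at the saddle point 0.59 Å, in the twist-boat 0.75 Å. Numbers mean gas-phase electronic energy, counted from the first minimum. The path to the saddle point crosses an 11.4 kcal/mol barrier. The path started from one initial conformer. The step ends 6.7 kcal/mol above its start. The twist-boat is held by a return barrier of 4.7 kcal/mol. The inverted chair lies beyond this step and was not computed.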